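`[CH:9]#[N+:7][NH-:1].COC[C:6]#[N:5]`

C9-N5 and N1-C6 are the two bonds to make in `[CH:9]#[N+:7][NH-:1].COC[C:6]#[N:5]>>COC[c:6]1[nH:1][n:7][cH:9][n:5]1`, and no bond breaks. As drawn, from left to right, this step is a 1,3-dipolar cycloaddition of a nitrile imine to a nitrile. On the left, the nitrile imine `[CH:9]#[N+:7][NH-:1]` is a chain of three heavy atoms: C9 carries one hydrogen and a triple bond to N7, N7 carries the formal plus charge, and N1 carries one hydrogen and the formal minus charge. Its partner `COC[C:6]#[N:5]` is methoxyacetonitrile, with a triple bond between C6 and N5 and a methoxymethyl group on C6. On the right stands one neutral molecule, the triazole `COC[c:6]1[n:5][cH:9][n:7][nH:1]1`, with a five-membered ring of C6, N1, N7, C9 and N5. C9-N5 ties the carbon end of the nitrile imine to the nitrile nitrogen, and N1-C6 ties its nitrogen end to the nitrile carbon. C9-N7 drops to a double bond, and N5-C6 drops to a double bond. The geometries come from B3LYP-D3(BJ)/def2-SVP and stay the same at both levels; all energies are electronic energies in the gas phase; each reaction energy is taken between the separate, relaxed molecules of the two sides. The reaction energy of this step is -84.5 kcal/mol at B3LYP-D3(BJ)/def2-SVP, -76.5 kcal/mol at B3LYP-D3(BJ)/def2-TZVP: a shift of +8.0 kcal/mol. Within the class, over 63 counted steps, the shift has its median at +9.2 kcal/mol; +8.1 kcal/mol to +10.5 kcal/mol holds eight of ten; among those counted, this step lies under that span. As to a further step of the class, its reaction energy at B3LYP-D3(BJ)/def2-SVP plus 9.2 kcal/mol stands for the one at B3LYP-D3(BJ)/def2-TZVP, allowing 1.3 kcal/mol, as far as that span reaches from the median; such a margin covers the move from one level to the other and says nothing of the error left at the second. Applied to this step, the rule turns -84.5 kcal/mol into -75.3 kcal/mol (plus 9.2 kcal/mol), where B3LYP-D3(BJ)/def2-TZVP gives -76.5 kcal/mol; the two values lie 1.2 kcal/mol apart, inside the margin; since the margin is the span's longer side, a step beyond the end nearer the median can still lie inside it.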